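In the phenoxy member, `C[C:1]1=[C:3](Oc2ccccc2)[CH2:5]O[CH2:9]1>>C[c:1]1[c:3](Oc2ccccc2)[cH:5]o[cH:9]1.[H][H]`, two groups sit next to the carbons that lose hydrogen. The ring has five atoms, one of them oxygen. The saturated carbons C5 and C9 flank that oxygen, and the double bond joins C1 and C3. C1 is bonded to C9 and bears a methyl group. C3 is bonded to C5 and bears the phenoxy group. The tert-butyl member, `C[C:1]1=[C:3](C(C)(C)C)[CH2:5]O[CH2:9]1`, has the same ring and the same methyl group, with a tert-butyl group on C3. The one change therefore stands next to C5, an atom that loses a bond.

What has to happen in both? H5-C5 breaks, C9-H9 breaks and H5-H9 forms in the same step, and the ring leaves as a furan.

Which group should give the lower barrier? The forecaster reasoned that the phenoxy oxygen would conjugate with the ring double bond and stabilize the reactant. It expected that oxygen to gain little at the transition state. Phenoxy should therefore raise the barrier a little. The forecaster pictured the tert-butyl group pressing on the C5 hydrogens in the reactant. It expected that pressure to ease as C5 flattened and H5 departed. The forecaster assumed that the tert-butyl group would give the reactant no conjugation. It expected the tert-butyl barrier to be the lower one by a small margin.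

Barriers are counted from the reactant at its lowest located minimum; unless something else is named they are given in electronic energy, in the gas phase, at ωB97M-V/def2-TZVP//B3LYP-D3(BJ)/def2-SVP. On the order of the two barriers, the blind forecast that the tert-butyl member would have the lower barrier holds: the barrier in electronic energy above the reactant at its lowest located minimum at ωB97M-V/def2-TZVP//B3LYP-D3(BJ)/def2-SVP in the gas phase for the tert-butyl member, 52.9 kcal/mol, is lower than that for the phenoxy member, 54.6 kcal/mol. The blind forecast of 1.5 kcal/mol for the gap by which the tert-butyl member would lie below the other, both barriers taken in electronic energy above the reactant at its lowest located minimum at ωB97M-V/def2-TZVP//B3LYP-D3(BJ)/def2-SVP in the gas phase, came out 0.2 kcal/mol too small, which counts as a hit. Set side by side in the calculation, the barrier in electronic energy above the reactant at its lowest located minimum at ωB97M-V/def2-TZVP//B3LYP-D3(BJ)/def2-SVP in the gas phase of the tert-butyl member lies 1.7 kcal/mol below that of the phenoxy member.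

What do the two saddle points look like? By bond order is meant the Wiberg bond order in the IAO basis, by charge the IAO charge, at B3LYP-D3(BJ)/def2-SVP. The group stands next to C5. The bond to ask about is H5-C5, and beside it C9-H9 at the other flanking carbon. At the transition state of the phenoxy member, H5-C5 and C9-H9 are about equally far along, and H5-C5 and C9-H9 are about equally far along at the transition state of the tert-butyl member. Along the path, the transition state is central in both members. Across the reacting atoms, the two members are about the same in the mean share of their change in bond order that the three forming and breaking bonds have made, the charge on H5, the charge on C5, the charge on C9, the charge on H9 and the synchronicity, all at the transition state.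

Where does the step end? The path closes with the substituted furan and molecular hydrogen, and there the reaction energy in electronic energy between the separate, relaxed molecules of the two sides at ωB97M-V/def2-TZVP//B3LYP-D3(BJ)/def2-SVP in the gas phase for the tert-butyl member, 13.5 kcal/mol, is lower than that for the phenoxy member, 17.0 kcal/mol.

How does the pair look with the energies of the geometry calculation? The barrier in electronic energy above the reactant at its lowest located minimum at B3LYP-D3(BJ)/def2-SVP in the gas phase for the phenoxy member, 51.6 kcal/mol, is higher than that for the tert-butyl member, 50.3 kcal/mol.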